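What can be read off the drawing before any number is asked for? The reactant is `C=C=CC/C(N)=C/C`, with labels `N/[C:1](CC=[C:2]=[CH2:8])=[CH:3]\[CH3:5]`. C1 bears an amino group and is doubly bonded to C3. C3 carries the methyl carbon C5, and H5 is one of the hydrogens on C5. A methylene group links C1 to an allene, in which C2 is the middle carbon and C8 the terminal methylene carbon. The product is `[CH2:5]=[CH:3][C:1]1(N)CC=[C:2]1[CH3:8]`, a ring of four carbons with one double bond in it. In that ring C1 has four substituents, among them the amino group and a vinyl group made of C3 and C5, and C2 carries C8 as a methyl group.

Which bonds must change to get there? C1-C2 forms and C8-H5 forms. C5-H5 breaks. C5-C3 rises to a double bond, C1-C3 drops to a single bond, and C8-C2 drops to a single bond. At the transition state the reacting atoms form a ring of six atoms.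

What would somebody say who had only these drawings? The forecaster reasoned that closing a four-membered ring and turning C1 into a quaternary centre should both make the step costly, so it expected a high barrier. The forecaster judged the hydrogen transfer to be the cheaper event, and it expected H5 to reach C8 ahead of the ring closure. The forecaster concluded that the transition state would be late, since the ring bond would be the last to form. The forecaster pictured a path in two stages, with the carbon-carbon bond expected to shorten only once the hydrogen had settled.

Each of these claims needs a number, and numbers need conventions. For what follows, energies are given in electronic energy at B3LYP-D3(BJ)/def2-SVP in the gas phase, unless something else is named, and a barrier is counted from the minimum at the reactant end of the path. Likewise, by bond order is meant the Wiberg bond order in the IAO basis, by charge the IAO charge.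

Where do H5 and the two ring-closing carbons stand at the start of the stretch? In the calculation, 2% into the stretch of the path in which the bonds change, the electronic energy at B3LYP-D3(BJ)/def2-SVP in the gas phase stands at 22.5 kcal/mol above the minimum at the reactant end of the path; C8-H5 is 2.00 Å long (bond order 0.05), C1-C2 is 2.35 Å long (0.05), C5-H5 is 1.10 Å long (0.89).

How high is the top? The computed path passes over a barrier of 48.4 kcal/mol in electronic energy above the minimum at the reactant end of the path at B3LYP-D3(BJ)/def2-SVP in the gas phase. A second level on the same geometries gives a barrier of 53.6 kcal/mol in electronic energy above the minimum at the reactant end of the path at ωB97M-V/def2-TZVP//B3LYP-D3(BJ)/def2-SVP in the gas phase. On the height, then: the blind forecast of 38.0 kcal/mol for the barrier in electronic energy above the minimum at the reactant end of the path at B3LYP-D3(BJ)/def2-SVP in the gas phase was 10.4 kcal/mol too low.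

Where on the path does that top lie? By the computed bond changes, the transition state comes at 43% of the stretch of the path in which the bonds change. The blind forecast that the transition state would be late does not hold: judged by how far the bond changes have come, the transition state is central.

What can be said of the hydrogen at that point, held between two carbons? The bond orders show that C5-H5 and C8-H5 are about equally far along at the transition state. The next thing to know is where each of the two new bonds passes its midpoint: C8-H5 is half changed at 42% of the stretch of the path in which the bonds change, and C1-C2 is half changed at 52% of that stretch. As to the sequence of these two, the blind forecast that C8-H5 would change before C1-C2 along the path has the numbers leaning in its favour: they put C8-H5 ahead, though not by enough on every measure for a firm call.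

Does the descent pause anywhere? Concerning the course of the path as a whole, the forecast that the path would run in two stages does not hold: along the path the bonds change in one stage.

What remains to be looked at is the product end, where the question is how long the ring bond still is and how much energy is still to be given back. There, 96% into the stretch of the path in which the bonds change, the electronic energy at B3LYP-D3(BJ)/def2-SVP in the gas phase stands at 18.6 kcal/mol above the minimum at the reactant end of the path; C8-H5 is 1.10 Å long (bond order 0.91), C1-C2 is 1.69 Å long (0.83), C5-H5 is 2.08 Å long (0.04).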